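`C[N+:6](C)([O-:1])[CH2:7]/[CH:9]=[CH:2]/C1CC1>>C[N:6](C)[O:1][C@@H:2](C1CC1)[CH:9]=[CH2:7]`

`COC(OC)/[CH:2]=[CH:9]/[CH2:7][N+:6](C)(C)[O-:1]>>COC(OC)[C@@H:2]([CH:9]=[CH2:7])[O:1][N:6](C)C`

One class holds both reactions shown: taken from left to right as drawn, either one is a [2,3]-Meisenheimer rearrangement of an allylic amine oxide.

A single change separates the two reactants: C2 carries a cyclopropyl group in the cyclopropyl member and a dimethoxymethyl group in the dimethoxymethyl member. The left-hand side of each reaction has a positive formal charge on N6 and a negative one on O1; N6 bears two methyl groups, O1 and the methylene carbon C7, and C7 is joined to C9, which is double-bonded to C2. The right-hand side of each is an uncharged molecule in which O1 links the dimethylamino nitrogen N6 to C2, and C2 carries a terminal vinyl group made up of C9 and C7. The bond changes are the same in both members. C2-O1 forms and C7-N6 breaks. C9-C7 rises to a double bond, and C2-C9 drops to a single bond. On each side the varied group stands directly on C2, itself an atom whose bonds change: on the left-hand side C2 is an alkene carbon, and on the right-hand side it is a saturated stereocentre that also bears O1 and a hydrogen.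

Lower means further towards the negative; at 1.0 kcal/mol or less apart, two reaction energies are too close to call; only the kind of energy changes; level and medium stay B3LYP-D3(BJ)/def2-SVP and the gas phase; neither kind of energy has structures of its own: structures and harmonic frequencies are those of B3LYP-D3(BJ)/def2-SVP; right-hand side less left-hand side, taken between the reactant and the product, each at its lowest located minimum: that is either member's reaction energy; a molecule's zero-point-corrected energy takes in, beside the electronic energy, the energy that its harmonic vibrations keep at absolute zero.

The cyclopropyl member has a reaction energy of -14.2 kcal/mol in electronic energy, the dimethoxymethyl member one of -16.9 kcal/mol; the dimethoxymethyl member's reaction energy is the lower of the two, by 2.7 kcal/mol.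

In the zero-point-corrected energy, -15.1 kcal/mol is computed as the reaction energy of the cyclopropyl member, -17.9 kcal/mol as that of the dimethoxymethyl member; the dimethoxymethyl member's reaction energy is the lower of the two, by 2.8 kcal/mol.

The difference, the dimethoxymethyl member's reaction energy less the cyclopropyl member's, is what a formal exchange would cost or give: the dimethoxymethyl member's reaction forwards together with the cyclopropyl member's backwards.

The step from electronic energy to the zero-point-corrected energy changes the reaction energy of the cyclopropyl member by -0.9 kcal/mol and that of the dimethoxymethyl member by -1.0 kcal/mol: the difference goes from -2.7 kcal/mol to -2.8 kcal/mol, a change of 0.1 kcal/mol.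

Within the class (128 counted pairs from 81 reactions), one reaction energy shifts by 0.7 kcal/mol and a pair's difference by 0.1 kcal/mol (median sizes); in eight pairs out of ten the difference changes by 0.3 kcal/mol at most; ranking is possible in electronic energy for 81 pairs: in the zero-point-corrected energy the ranking comes out the same in 78, opposite in none, too close to call in 3; this pair is one of the pairs counted for the class.

Looking ahead to the next pair of this class, estimate the difference in the zero-point-corrected energy by the one in electronic energy; eight times out of ten the two lie within 0.3 kcal/mol; in 78 of the 81 ranked pairs the lower member stays the same; for a single reaction energy the median shift is 0.7 kcal/mol: at least twice a difference's 0.1 kcal/mol; the 0.3 kcal/mol reflects how the differences scatter, not how accurate the harmonic treatment is.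

Carried over unchanged, this pair's difference would be off by 0.1 kcal/mol, within the 0.3 kcal/mol allowed; the ranking is the same both times: the dimethoxymethyl member lies lower in electronic energy and in the zero-point-corrected energy.

How often such an estimate holds was counted on some computed cases of the class; for further cases it may hold less often.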